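`CC(C)[C:6]#[N+:9][O-:5].C[C:8](F)=[CH2:2]>>CC(C)[C:6]1=[N:9][O:5][CH2:2][C@:8]1(C)F`

`CC(C)[C:6]#[N+:9][O-:5].C[C:8](CO)=[CH2:2]>>CC(C)[C:6]1=[N:9][O:5][CH2:2][C@:8]1(C)CO`

Read from left to right, both reactions drawn here are of one class: each is a 1,3-dipolar cycloaddition of a nitrile oxide to an alkene.

One group is swapped between these two drawings: the fluoro member has a fluorine on C8 of the alkene, and the hydroxymethyl member has a hydroxymethyl group there. The rest is common to both. The nitrile oxide is the same in each, with an isopropyl group on C6, a triple bond from C6 to N9, and O5 on N9; N9 carries the plus charge and O5 the minus charge. The alkene is a simple one: C2 is a bare methylene end, double-bonded to C8, and C8 also carries a methyl group. In both reactions two new bonds form, C6-C8 and O5-C2, and nothing is drawn as breaking outright. C8-C2 drops to a single bond, and C6-N9 drops to a double bond. The swapped group sits directly on C8, a reacting atom that takes on the new bond to C6. Each product is a five-membered ring running C6, N9, O5, C2, C8. The isopropyl group stays on C6, C2 is a ring methylene, and C8 is a ring carbon holding the methyl group and the fluorine in the fluoro member or the hydroxymethyl group in the hydroxymethyl member.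

No structure is optimised anew for either level: the geometries are those of B3LYP-D3(BJ)/def2-SVP; the numbers compared are electronic energies in the gas phase; which barrier is the lower is said only for gaps over 1.0 kcal/mol; for either member a barrier is the height above the separated molecules. At B3LYP-D3(BJ)/def2-SVP, the fluoro member has a barrier of 14.2 kcal/mol and the hydroxymethyl member one of 11.3 kcal/mol; the gap is 2.9 kcal/mol, and the lower barrier is the hydroxymethyl member's. At ωB97M-V/def2-TZVP the barrier is 19.1 kcal/mol for the fluoro member and 15.9 kcal/mol for the hydroxymethyl member; the hydroxymethyl member's is the lower by 3.2 kcal/mol. Set against B3LYP-D3(BJ)/def2-SVP, ωB97M-V/def2-TZVP moves the fluoro member's barrier by +4.9 kcal/mol and the hydroxymethyl member's by +4.6 kcal/mol: the gap (the hydroxymethyl member's barrier less the fluoro member's) goes from -2.9 kcal/mol to -3.2 kcal/mol and so moves by 0.3 kcal/mol. With 781 pairs of 884 reactions of this class counted, a barrier's move has a median size of 4.8 kcal/mol, a gap's move one of 0.3 kcal/mol, and eight of ten gaps move by no more than 0.6 kcal/mol; among the 445 pairs with a called gap at B3LYP-D3(BJ)/def2-SVP the order is the same at ωB97M-V/def2-TZVP for 409, the other way round for none and too close to call for 36; this pair is among those counted. For a further pair of this class, the gap at ωB97M-V/def2-TZVP is estimated as the gap at B3LYP-D3(BJ)/def2-SVP, plus or minus 0.6 kcal/mol in eight cases of ten; the barriers themselves move at least twice as far: 4.8 kcal/mol in the median against 0.3 kcal/mol; how true either level is lies outside these numbers. For this pair the gap's move is 0.3 kcal/mol: within the 0.6 kcal/mol of eight in ten; and the order stands: the lower barrier is the hydroxymethyl member's at B3LYP-D3(BJ)/def2-SVP and at ωB97M-V/def2-TZVP.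

How often such an estimate holds was counted on some computed cases of the class; for further cases it may hold less often.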